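As drawn, the step reads `c1(cc2nc(-c3ccccc3)c(nc2cc1C)C[N:4](C)C)C.[CH3:2][Br:5]>>c12c(nc(c(-c3ccccc3)n1)C[N+:4](C)(C)[CH3:2])cc(C)c(C)c2.[Br-:5]`. N4 carries two methyl groups and a methylene group. That methylene joins N4 to a carbon of the fused ring system, and this ring carbon is bonded to a ring nitrogen and to the carbon bearing the phenyl group. C2 is a methyl carbon whose only other neighbour is Br5. The step is a displacement of halide from an alkyl halide by a tertiary amine. N4-C2 forms and C2-Br5 breaks. In the product N4 bears three methyl groups, the methylene and a positive formal charge, and Br5 stands alone as bromide.

The forecaster reasoned that two neutral molecules would have to become a charge-separated pair. It thought that the weak carbon-bromine bond and a good nucleophile would ease the step. The forecaster expected a further free-energy cost for bringing the two molecules together. The forecaster expected the carbon-bromine bond to be stretched well beyond its normal length, since charge separation should build up before the ion pair gains electrostatic help. It expected the forming nitrogen-carbon bond to be clearly longer than the final bond.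

Now the calculated structures. The bromomethane shows C2-Br5 at 1.94 Å at the reactant end of the path, and the product shows N4-C2 of length 1.52 Å at the end of the path. Between these two pictures stands the saddle point, with an N4-C2 length of 1.95 Å and C2-Br5 at 2.45 Å at the saddle point. The guess of 2.05 Å for N4-C2 proved 0.10 Å too long. As for the bond to bromine, the guess of 2.50 Å for C2-Br5 ended up 0.05 Å too long.

Bond orders (Wiberg) and charges were taken from GFN2-xTB. The saddle point carries N4-C2 with a bond order of 0.38 in the transition structure, beside C2-Br5 with a bond order of 0.56. Which partner gives electrons? The substrate has given up charge at the saddle point, and the bromomethane has taken up charge at the saddle point.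

That leaves the height of the step. Both geometries and energies rest on OrbMol v2, which is a neural network potential. Counting starts at the separate molecules, with gas-phase free energy (298 K, 1 atm, low modes after Grimme), unless said otherwise. For this step the computation returns a 33.6 kcal/mol barrier. The blind forecast of 25.0 kcal/mol for the barrier lay 8.6 kcal/mol too low. The path was followed from one initial conformer. The potential mimics ωB97M-V with def2-TZVPD.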